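One step to keep in my notes: `C[CH:3](C)[C:8](C)(C)[N+:7](C)(C)[O-:2]>>C[C:3](C)=[C:8](C)C.C[N:7](C)[OH:2]`. The step drawn here, read from left to right, is a Cope elimination.

Left side first, and the groups at the reacting atoms. The reactant `C[CH:3](C)[C:8](C)(C)[N+:7](C)(C)[O-:2]` is one neutral molecule, a tertiary amine oxide, with formal charges on two neighbouring atoms: plus on N7, minus on O2. N7 carries O2, two methyl groups and C8. C8 carries N7, two methyl groups and C3, so it bears the nitrogen and has no hydrogen of its own. C3 carries H3, two methyl groups and C8. Along the bonds, the chain from H3 to O2 runs through C3, C8 and N7.

Now the right side, which holds two neutral molecules with no formal charges. One is the alkene `C[C:3](C)=[C:8](C)C`, tetramethylethylene, with C3 and C8 as its two alkene carbons and two methyl groups on each. The other is `C[N:7](C)[OH:2]`, dimethylhydroxylamine, which holds N7, O2 and H3.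

H3-O2 is the new bond on the product side. H3-C3 is gone. C8-N7 is gone too, and that is the bond that separates the two product molecules. C3-C8 rises to a double bond.

A reaction energy here is the product side's energy less the reactant side's, taken between the separate, relaxed molecules of the two sides; everything here is at B3LYP-D3(BJ)/def2-SVP in the gas phase, the geometries and harmonic frequencies too; throughout this class one molecule becomes two. This step has an electronic reaction energy of -1.5 kcal/mol; with zero-point energy it stands at -6.0 kcal/mol: a correction of -4.5 kcal/mol. Every vibration keeps some energy even at absolute zero, its zero-point energy; where one molecule splits, some of its vibrations turn into translation and rotation of the two parts, which takes from the product side's zero-point energy. For the 8,144 computed steps of whatever class in which one molecule becomes two, the largest with 24 non-hydrogen atoms, the correction has a median of -3.8 kcal/mol, and four in five lie between -5.0 kcal/mol and -2.4 kcal/mol; a step of an unknown class can go by this: take 3.8 kcal/mol off its electronic reaction energy, give or take 1.4 kcal/mol. Among 66 counted steps of this class the median correction is -4.0 kcal/mol; -4.3 kcal/mol to -3.6 kcal/mol holds four in five; this step's own correction lies under that range. The finer rule puts the reaction energy with zero-point energy of a further step of the class at its electronic reaction energy less 4.0 kcal/mol, margin 0.4 kcal/mol, that range's farthest reach from its median; what the margin covers is the correction's spread, not the error of a reaction energy. For this step the count of molecules alone leads to -5.3 kcal/mol, the calculation to -6.0 kcal/mol: a gap of 0.7 kcal/mol, inside the count's margin of 1.4 kcal/mol. The class's rule on this step: -1.5 kcal/mol less 4.0 kcal/mol gives -5.5 kcal/mol, 0.5 kcal/mol from the computed -6.0 kcal/mol, outside the class's margin of 0.4 kcal/mol; here the class's rule comes nearer.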